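A: On seeing `C[C:3](=[CH:5]/N)/[C:6](C)=[C:4](\C)N>>C[C:3]1=[C:6](C)[C:4](C)(N)[CH:5]1N`, the forecaster thought of a thermal four-electron electrocyclic ring closure.

B: What can be read off the drawing itself?

A: The chain runs C5, C3, C6, C4, with amino groups on both of its ends. C4 also bears a methyl group, C5 bears a hydrogen, and C3 and C6 each bear a methyl group. C4-C5 forms and closes a four-membered ring. C6-C4 drops to a single bond, C3-C5 drops to a single bond, and C6-C3 rises to a double bond.

B: Where should the transition state lie on such a path?

A: The forecaster reasoned that the new ring and the loss of a unit of conjugation would make the closure uphill. It argued that the transition state should therefore sit toward the product side. The forecaster thought that the amino groups on the two ends would make closure harder and push that point later still. It concluded that the transition state would be late.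

B: And how high would the barrier be?

A: The forecaster judged that the substituents on the open chain would raise the energy of the open form and partly offset the penalty of closure. It inferred a barrier from that balance.

B: Would the forecast also extend to the new bond?

A: The forecaster inferred a length for C4-C5 from the same reasoning.

B: Now to the calculation. How high is the climb?

A: Energies are given in electronic energy at ωB97M-V/def2-TZVP//B3LYP-D3(BJ)/def2-SVP in the gas phase, unless something else is named, and a barrier is counted from the minimum at the reactant end of the path. The path runs in one stage. The closure comes with an 8.2 kcal/mol reaction energy in electronic energy between the minima at the two ends of the path at ωB97M-V/def2-TZVP//B3LYP-D3(BJ)/def2-SVP in the gas phase. The calculation gives a barrier in electronic energy above the minimum at the reactant end of the path at ωB97M-V/def2-TZVP//B3LYP-D3(BJ)/def2-SVP in the gas phase that comes to 45.7 kcal/mol. The blind forecast of 42.0 kcal/mol for the barrier in electronic energy above the minimum at the reactant end of the path at ωB97M-V/def2-TZVP//B3LYP-D3(BJ)/def2-SVP in the gas phase was 3.7 kcal/mol too low.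

B: What about the new bond at the top of that climb?

A: The optimised geometry has a C4-C5 distance of 2.23 Å at the transition state. The forecast of 2.15 Å for C4-C5 was 0.08 Å too short, which counts as a hit. The closed ring ends with a C4-C5 distance of 1.60 Å at the product end of the path.

B: How far have the four changing bonds come?

A: The charges are IAO charges and the bond orders are of Wiberg's kind, in the IAO basis, at B3LYP-D3(BJ)/def2-SVP. The computed structure has C4-C5 with a bond order of 0.41 at the transition state and C6-C4 with a bond order of 1.23. Beside them stand C6-C3 with a bond order of 1.50 and C3-C5 with a bond order of 1.27. C4-C5 has covered 44% of the way to its product bond order.

B: And the charges on the two atoms that join?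

A: The calculation assigns 0.10 e on C4 at the reactant end of the path and 0.12 e on C4 at the transition state. Then come -0.04 e on C5 at the reactant end of the path and -0.07 e on C5 at the transition state.

B: Where on the path does the saddle point lie?

A: The blind forecast that the transition state would be late does not hold: the transition state is central.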